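I start with the drawing: `C[C:6](C)=[N:2]N[C:9](=O)[OH:3]`. C6 carries two methyl groups and is double-bonded to N2. N2 has a single bond to a second nitrogen, and that nitrogen carries one hydrogen. The same nitrogen sits on C9. C9 carries a carbonyl oxygen and the hydroxyl oxygen O3. So one nitrogen stands between C9 and N2, and three atoms stand between O3 and C6.

I see two channels from this one molecule, and I write both down. Channel 2 is drawn like this: `C[C:6](C)=[N:2]N[C:9](=O)[OH:3]>>C[C:6](C)([N:2]1N[C:9]1=O)[OH:3]`. C9-N2 forms, C6-O3 forms, and C9-O3 breaks. C6-N2 drops to a single bond. In the product the hydroxyl group sits on the carbon with the two methyl groups. The product also holds a three-membered ring of two nitrogens and one carbon, and that carbon keeps its carbonyl oxygen.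

Channel 1 is drawn like this: `C[C:6](C)=[N:2][NH:4][C:9](=O)O>>C[C:6](C)=[N+:2]([C:9](=O)O)[NH-:4]`. Here the second nitrogen bears the label N4. C9-N2 forms here too, and N4-C9 breaks. In the product C9 sits on N2 with both of its oxygens in place. N2 bears a formal plus charge and N4 a formal minus charge.

So the two channels share one new bond, C9-N2. They differ in the bond that breaks at C9: C9-O3 in channel 2, N4-C9 in channel 1. Channel 2 also forms C6-O3.

My measure for the bonds comes now: bond orders are Wiberg bond orders in the IAO basis, at B3LYP-D3(BJ)/def2-SVP on the data set's geometries. Three things are open. How far has each bond come at each saddle point? How high is each barrier? What goes with the barrier?

I take channel 2 now. At its saddle point C6, N2, C9 and O3 form a ring of four atoms. What does each of the three forming and breaking bonds show there? C9-N2 has made 52% of its change in bond order at the transition state of channel 2, C6-O3 has made 47% of its change in bond order, and C9-O3 has made 46% of its change in bond order. One overall figure helps here: on average the three forming and breaking bonds stand at 48% of their change in bond order.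

Now channel 1, with its two forming and breaking bonds. Where do they stand at its saddle point? C9-N2 has made 83% of its change in bond order at the transition state of channel 1, and N4-C9 has made 53% of its change in bond order. Again I note one overall figure: on average the two forming and breaking bonds stand at 68% of their change in bond order.

Now the heights, and the terms they come in: barriers are counted from the reactant as the data set optimised it on its own; unless something else is named they are given in electronic energy, in the gas phase, at B3LYP-D3/TZVP. The energies are the RGD1 data set's own, at B3LYP-D3/TZVP; the set assigned each saddle point to its reaction with a trained classifier and reports no path followed from any of them at a DFT level; bond orders and charges are ours, at B3LYP-D3(BJ)/def2-SVP on the data set's geometries. I set the two channels side by side: going from channel 1 to channel 2 raises the barrier in electronic energy at B3LYP-D3/TZVP in the gas phase (above the reactant as the data set optimised it on its own) by 20.4 kcal/mol, from 61.2 kcal/mol to 81.6 kcal/mol. That gives me the verdict: channel 1 has the lower barrier of the two channels told here. The two products come next. The reaction energy in electronic energy at B3LYP-D3/TZVP in the gas phase (between the molecules of the two sides, each as the data set optimised it on its own) on channel 1, 40.9 kcal/mol, and that on channel 2, 40.8 kcal/mol, are about the same.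

In what do the two saddle points differ? I take the bond that both channels form. The share of its change in bond order that C9-N2 has made at the transition state of channel 2, 52%, is smaller than that at the transition state of channel 1, 83%. How do the two bonds of channel 1 stand against each other? C9-N2 is further along than N4-C9 at the transition state of channel 1. And the two bonds at O3 in channel 2? C6-O3 and C9-O3 are about equally far along at the transition state of channel 2. Where does each saddle point stand between reactant and product? The transition state of channel 1 is late, and the transition state of channel 2 is central. How even is the change across the bonds of each channel? The synchronicity at the transition state of channel 1, 0.78, is smaller than that at the transition state of channel 2, 0.97.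

And the share of C9-N2 beside the barrier?

In this pair the lower barrier in electronic energy at B3LYP-D3/TZVP in the gas phase goes with the larger share of its change in bond order that C9-N2 has made at the transition state.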